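`N=[C:4]=[N:6][CH2:9]O`

Which bonds between C4, N6, C9 and H9 have to be made and broken in `N=[C:4]=[N:6][CH2:9]O>>[H]/N=[CH:4]\[N:6]=[CH:9]\O`?

The steps of one class all share one pattern of changing bonds between the same elements; in this step a carbon-hydrogen bond forms, a carbon-hydrogen bond breaks, a carbon-nitrogen single bond becomes a double bond and a carbon-nitrogen double bond becomes a single bond; the members are steps that start from one molecule, taken from two public data sets and computed anew. The sorting looks at the changing bonds and at which of them share an atom, at nothing beyond in the molecule; the members hold up to 8 non-hydrogen atoms.

The reactant is an open chain of five non-hydrogen atoms, which reads from one end: nitrogen, C4, N6, C9, oxygen. The terminal nitrogen bears one hydrogen and is double-bonded to C4. C4 carries a second double bond, to N6, and bears no hydrogen of its own. N6 has two neighbours, C4 and C9, and is single-bonded to C9. C9 bears H9, a second hydrogen and the hydroxyl group whose oxygen ends the chain. Of the two hydrogens on C9, H9 is the one that takes part in the step. C4 and C9 share N6 as a neighbour and have no bond between them.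

The answer to the question is this: C4-H9 forms and C9-H9 breaks. C9-N6 rises to a double bond, and N6-C4 drops to a single bond. At the saddle point the reacting atoms C4, N6, C9 and H9 form a ring of four atoms. In the product, C4 bears the former H9 and its double bond to the terminal nitrogen, while C9 bears the hydroxyl group, one hydrogen and the new double bond to N6.

The two barriers told here count from the minimum at the reactant end of the path; in this class one molecule passes through the saddle point; all at B3LYP-D3(BJ)/def2-SVP in the gas phase, the geometries and harmonic frequencies too. A barrier with zero-point energy is the electronic barrier plus the change in the energy that vibrations retain at absolute zero. This step's barrier: 63.5 kcal/mol in electronic energy, 60.8 kcal/mol with zero-point energy; the correction is -2.7 kcal/mol. 46 steps counted for the class: a median correction of -3.9 kcal/mol, four in five between -4.9 kcal/mol and -3.4 kcal/mol; this step's correction lies over that range. On a further step of the class take 3.9 kcal/mol off the electronic barrier and keep a margin of 1.0 kcal/mol: that held in at least four of five counted steps. Here: 59.6 kcal/mol with the median correction, 60.8 kcal/mol by the calculation: 1.2 kcal/mol apart, outside the margin.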